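`c1ccc([C:3]2=[C:1](C3CCC3)[C:2](=[O:8])[C:10](=[O:6])[O:7]2)cc1>>[O+:6]#[C-:10].c1ccc([C:3](=[O:7])[C:1](C2CCC2)=[C:2]=[O:8])cc1`

`Cl[C:1]1=[C:3](c2ccccc2)[O:7][C:10](=[O:6])[C:2]1=[O:8]>>[O+:6]#[C-:10].Cl[C:1]([C:3](c1ccccc1)=[O:7])=[C:2]=[O:8]`

Read from left to right, both reactions drawn here are of one class: each is a loss of carbon monoxide from a furan-2,3-dione to an alpha-oxoketene.

The two structures differ at one position: the cyclobutyl member carries a cyclobutyl group on C1, and the chloro member carries a chlorine atom there. Each reactant is built on a five-membered ring that bears a phenyl group. The ring runs through C3, C1, C2, C10 and O7, and O7 is its one oxygen, joined to C3 and to C10. C3 bears the phenyl group and is double-bonded to C1. C2 and C10 are neighbouring carbonyl carbons, with O8 on C2 and O6 on C10.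

In both reactions two bonds break, O7-C10 and C10-C2, and no bond is drawn as forming between atoms that were not already joined. C10 departs with O6 as carbon monoxide, and the ring is gone. In the remaining fragment, O7-C3 rises to a double bond, C1-C3 drops to a single bond, and C2-C1 rises to a double bond; in the carbon monoxide, C10-O6 rises to a triple bond.

The varied group stands on C1, which is an end of neither breaking bond. C1 is directly bonded to C2, the atom that loses its bond to C10. The second product of each member is an open-chain ketene: C2 carries O8 and is double-bonded to C1, and C1 holds the varied group and the ketone carbon C3, which carries O7 and the phenyl group.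

Both members' barriers are counted from the reactant at its lowest located minimum; a gap is called only where it is larger than 1.0 kcal/mol; all barriers here are electronic energies in the gas phase; one set of geometries, from B3LYP-D3(BJ)/def2-SVP, serves both levels.

At M06-2X/def2-TZVP one finds a barrier of 33.5 kcal/mol for the cyclobutyl member and of 34.9 kcal/mol for the chloro member; between the two lies a gap of 1.4 kcal/mol, the cyclobutyl member being the lower.

At ωB97M-V/def2-TZVP the barrier is 32.2 kcal/mol for the cyclobutyl member and 33.2 kcal/mol for the chloro member; at 1.0 kcal/mol apart the two are too close to call.

Going from M06-2X/def2-TZVP to ωB97M-V/def2-TZVP, the barrier of the cyclobutyl member moves by -1.3 kcal/mol, that of the chloro member by -1.7 kcal/mol; the chloro member's barrier less the cyclobutyl member's makes a gap of +1.4 kcal/mol before the change and of +1.0 kcal/mol after, a move of 0.4 kcal/mol.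

With 345 pairs of 238 reactions of this class counted, 1.2 kcal/mol is the median size of a barrier's move and 0.2 kcal/mol that of a gap's; eight of ten gaps move by 0.6 kcal/mol or less; the order that is called at M06-2X/def2-TZVP, in 196 pairs, stands at ωB97M-V/def2-TZVP in 186, is turned round in none and is too close to call in 10; this pair is among those counted.

Where a further pair of the class comes in, the gap at M06-2X/def2-TZVP stands for the gap at ωB97M-V/def2-TZVP, give or take 0.6 kcal/mol in eight cases of ten; the barriers themselves move at least twice as far: 1.2 kcal/mol in the median against 0.2 kcal/mol; what is counted is what the change of level does to a pair's gap, not the error of either level.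

Here the gap moves by 0.4 kcal/mol, which is within the allowance of 0.6 kcal/mol; and the order that is called at M06-2X/def2-TZVP cannot be called at ωB97M-V/def2-TZVP.

How often such an estimate holds was counted on some computed cases of the class; for further cases it may hold less often.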